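The forecaster had before it only the drawn structures, the list of bonds that change, and the name of the method and medium; it had no energy, no distance and no bond order from the calculation. The reactant is `[H]/[N:7]=[C:3](\C)C1[CH2:2][CH:9]1[NH2:6]`, a three-membered carbon ring that carries an amino group on C9 and, on the neighbouring ring carbon, an imine whose carbon C3 also bears a methyl group. The product is `[H]/N=C/C1CC1(C)N`. With labels the step reads `[H]/[N:7]=[C:3](\C)C1[CH2:2][CH:9]1[NH2:6]>>[H]/[N:6]=[CH:9]/C1[C:3](C)([NH2:7])[CH2:2]1`. Read off the drawings, H6 passes from the amine nitrogen N6 to the imine nitrogen N7, so N6-H6 breaks and N7-H6 forms. In the carbon frame, C9-C2 breaks and C2-C3 forms. A three-membered ring is present on both sides of the arrow, but its membership changes: C9 leaves it and becomes the carbon of a new imine, while C3 enters it and carries the new amino group. C9-N6 rises to a double bond, and C3-N7 drops to a single bond.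

From these drawings the forecaster pictured a closed loop of the reacting atoms in which all changes happen in one pass. The forecaster reasoned that one small ring is exchanged for another and one imine for another, so that the two sides should lie close in energy. With no pull toward either side, it reasoned that the saddle point should lie near the midpoint of the change. The breaking ring bond was expected to be stretched clearly beyond an ordinary carbon-carbon distance while still interacting. The hydrogen was expected about midway between the two nitrogens, though the forecaster thought it would stay slightly nearer to N6. On the height of the barrier, the forecaster argued that breaking a carbon-carbon bond along with a nitrogen-hydrogen bond in a neutral molecule should be costly. It thought that the nitrogen on C9 and the easily polarised ring bond would reduce that cost relative to an all-carbon case.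

The calculation locates one saddle point in which the reacting atoms form a ring of six atoms, and the path runs in one stage. The question of geometry comes before that of energy. In the reactant minimum the ring bond is ordinary, with C9-C2 measuring 1.50 Å at the reactant end of the path. The optimised saddle point has C9-C2 measuring 2.24 Å at the transition state. For this ring bond, the forecast of 2.10 Å for C9-C2 is 0.14 Å shorter than the calculated value and counts as a hit. The bond that replaces it in the ring appears with C2-C3 measuring 2.32 Å. The hydrogen is next. It starts with N6-H6 measuring 1.02 Å at the reactant end of the path, and at the saddle point the structure shows N6-H6 measuring 1.31 Å at the transition state and N7-H6 measuring 1.27 Å. The forecast of 1.25 Å for N6-H6 is 0.06 Å shorter than the calculated value and counts as a hit. The motion at the saddle point has a single imaginary frequency of 1468i cm-1; of the stretching of the four forming and breaking bonds in the imaginary mode, N6-H6 makes up 51%, and of the stretching of the four forming and breaking bonds in the imaginary mode, N7-H6 makes up 49%.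

How far each bond has come is a matter of bond orders, and here charges are IAO charges and bond orders are Wiberg bond orders in the IAO basis. In the carbon frame, C9-C2 has made 67% of its change in bond order at the transition state, whereas C2-C3 has made 24% of its change in bond order. For the hydrogen, N6-H6 has made 53% of its change in bond order, and N7-H6 has made 51% of its change in bond order. As to the sequence in the carbon frame, along the path C2-C3 lags behind C9-C2. The carbon that changes partners is C2, and its charge can be followed: the computed values are C2 with a charge of -0.29 e at the reactant end of the path and C2 with a charge of -0.53 e at the transition state. Over all four bonds, on average the four forming and breaking bonds stand at 49% of their change in bond order. On the position of the saddle point, the blind forecast that the transition state would be central holds: this is a central transition state.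

There remains the energy. As a convention, what follows is electronic energy at B3LYP-D3(BJ)/def2-SVP in the gas phase wherever nothing else is named, with each barrier counted from the minimum at the reactant end of the path. Between the two ends the calculation finds a reaction energy of 1.5 kcal/mol in electronic energy between the minima at the two ends of the path at B3LYP-D3(BJ)/def2-SVP in the gas phase. Single points on the same geometries yield a barrier of 54.1 kcal/mol in electronic energy above the minimum at the reactant end of the path at M06-2X/def2-TZVP//B3LYP-D3(BJ)/def2-SVP in the gas phase. A further functional returns a barrier of 53.5 kcal/mol in electronic energy above the minimum at the reactant end of the path at ωB97M-V/def2-TZVP//B3LYP-D3(BJ)/def2-SVP in the gas phase. At the method of the geometry itself the climb comes out as a barrier of 44.9 kcal/mol in electronic energy above the minimum at the reactant end of the path at B3LYP-D3(BJ)/def2-SVP in the gas phase. Against this value, the blind forecast of 32.0 kcal/mol for the barrier in electronic energy above the minimum at the reactant end of the path at B3LYP-D3(BJ)/def2-SVP in the gas phase lies 12.9 kcal/mol under the calculated value.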